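Let us put the step on the board: `O=[C:7]=[C:4](Cl)Cl.C[C:3]#[CH:2]>>C[C:3]1=[CH:2][C:4](Cl)(Cl)[C:7]1=O`.

Two bonds have to be made, C4-C2 and C7-C3, and no bond is lost outright. C4-C7, the carbon-carbon double bond of the ketene, drops to a single bond, and in the drawing C3-C2 goes from a triple bond to a double bond. Look at where the groups end up: C4 carries the two chlorines, C7 keeps its oxygen, C3 carries the methyl group and C2 carries the hydrogen. C7 is joined to C3 and C4 is joined to C2, so the product has a four-membered ring. The step drawn here, read from left to right, is a [2+2] cycloaddition of a ketene with an alkyne to a cyclobutenone.

We work from one set of structures: the saddle point and the minima on both sides are optimised at B3LYP-D3(BJ)/def2-SVP, and every other level is a single point on those geometries. How high is the barrier at the geometry's own level? What figure does each of the other levels give for this one saddle point? And how far does each figure stand from the first?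

We fix our convention before we write any energy: the level is B3LYP-D3(BJ)/def2-SVP in the gas phase and the energies are given in electronic energy, unless something else is named; a barrier is counted from the separated molecules. For the saddle point itself, the calculation finds a 13.5 kcal/mol barrier in electronic energy above the separated molecules at B3LYP-D3(BJ)/def2-SVP in the gas phase. Next on the board goes a 19.4 kcal/mol barrier in electronic energy above the separated molecules at B3LYP/def2-SVP//B3LYP-D3(BJ)/def2-SVP in the gas phase. Beneath that we write a 16.1 kcal/mol barrier in electronic energy above the separated molecules at B3LYP-D3(BJ)/def2-TZVP//B3LYP-D3(BJ)/def2-SVP in the gas phase. The column continues with a 20.1 kcal/mol barrier in electronic energy above the separated molecules at M06-2X/def2-TZVP//B3LYP-D3(BJ)/def2-SVP in the gas phase. Two entries remain to complete it: a 17.5 kcal/mol barrier in electronic energy above the separated molecules at ωB97X-D/def2-SVP//B3LYP-D3(BJ)/def2-SVP in the gas phase and a 20.0 kcal/mol barrier in electronic energy above the separated molecules at ωB97X-D/def2-TZVP//B3LYP-D3(BJ)/def2-SVP in the gas phase.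

Now we turn to the other end of the path, the cyclobutenone against the two starting molecules. We start a second column with a reaction energy in electronic energy between the separate, relaxed molecules of the two sides at B3LYP-D3(BJ)/def2-SVP in the gas phase that comes to -57.0 kcal/mol. Under it stands a reaction energy in electronic energy between the separate, relaxed molecules of the two sides at B3LYP/def2-SVP//B3LYP-D3(BJ)/def2-SVP in the gas phase that comes to -51.8 kcal/mol. The calculation then has a reaction energy in electronic energy between the separate, relaxed molecules of the two sides at B3LYP-D3(BJ)/def2-TZVP//B3LYP-D3(BJ)/def2-SVP in the gas phase that comes to -50.8 kcal/mol. After that we enter a reaction energy in electronic energy between the separate, relaxed molecules of the two sides at M06-2X/def2-TZVP//B3LYP-D3(BJ)/def2-SVP in the gas phase that comes to -51.3 kcal/mol. The column closes with a reaction energy in electronic energy between the separate, relaxed molecules of the two sides at ωB97X-D/def2-SVP//B3LYP-D3(BJ)/def2-SVP in the gas phase that comes to -61.8 kcal/mol and a reaction energy in electronic energy between the separate, relaxed molecules of the two sides at ωB97X-D/def2-TZVP//B3LYP-D3(BJ)/def2-SVP in the gas phase that comes to -55.3 kcal/mol.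

Back to the barriers, and this time we take each one against the figure from the geometry's own level, in the same order as before. At B3LYP-D3(BJ)/def2-SVP, in electronic energy, the D3(BJ) dispersion term lowers the barrier, counted from the separated molecules, by 6.0 kcal/mol. Next, going from B3LYP-D3(BJ)/def2-SVP to B3LYP-D3(BJ)/def2-TZVP//B3LYP-D3(BJ)/def2-SVP, in electronic energy in the gas phase, raises the barrier, counted from the separated molecules, by 2.6 kcal/mol. Then, going from B3LYP-D3(BJ)/def2-SVP to M06-2X/def2-TZVP//B3LYP-D3(BJ)/def2-SVP, in electronic energy in the gas phase, raises the barrier, counted from the separated molecules, by 6.7 kcal/mol. We finish the board with two entries. Here, going from B3LYP-D3(BJ)/def2-SVP to ωB97X-D/def2-SVP//B3LYP-D3(BJ)/def2-SVP, in electronic energy in the gas phase, raises the barrier, counted from the separated molecules, by 4.0 kcal/mol. And finally, going from B3LYP-D3(BJ)/def2-SVP to ωB97X-D/def2-TZVP//B3LYP-D3(BJ)/def2-SVP, in electronic energy in the gas phase, raises the barrier, counted from the separated molecules, by 6.5 kcal/mol.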